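Here is the step as drawn: `Fc1ccccc1[C:1]#[N+:2][S-:9].OC[C:8]#[CH:4]>>OC[c:8]1[c:1](-c2ccccc2F)[n:2][s:9][cH:4]1`. The forecaster thought first that the charged nitrogen-sulfur end of the left-hand molecule should be very reactive and high in energy.

The step drawn here, read from left to right, is a 1,3-dipolar cycloaddition of a nitrile sulfide to an alkyne. Partner A is `Fc1ccccc1[C:1]#[N+:2][S-:9]`, which bears C1, N2 and S9, and partner B is `[CH:4]#[C:8]CO`, which bears C4 and C8. Reading the drawing atom by atom, C1 carries the fluorophenyl ring and is tied to N2 by a triple bond, and N2 is bonded to S9, with a positive charge on N2 and a negative charge on S9. In the other molecule the triple bond runs between C8 and C4. C8 carries the hydroxymethyl group, and C4 is the alkyne end that bears a hydrogen. Two bonds must form, C1-C8 and S9-C4. The product is a five-membered ring with the fluorophenyl ring and the hydroxymethyl group on neighbouring carbons.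

The fluorophenyl ring on C1 should slightly damp the reactivity, but the molecule should stay very reactive. The forecaster expected a low intrinsic barrier and a strong release of energy on ring closure. It reasoned that a barrier counted from the complex of the two partners should come out somewhat above one counted from the free partners, yet it should still stay low. The forecaster reasoned that sulfur would form long bonds, so S9-C4 should stand clearly longer than C1-C8 at the transition state. Both contacts should stay far from their final lengths. With that much energy to release, the transition state should look like the reactants and should come early.

Now to the calculation. Barriers are counted from the complex of the two partners; unless something else is named they are given in electronic energy, in the gas phase, at B3LYP-D3(BJ)/def2-TZVP//B3LYP-D3(BJ)/def2-SVP. The climb to the saddle point comes out as a 14.7 kcal/mol barrier in electronic energy above the complex of the two partners at B3LYP-D3(BJ)/def2-TZVP//B3LYP-D3(BJ)/def2-SVP in the gas phase. The blind forecast of 12.0 kcal/mol for the barrier in electronic energy above the complex of the two partners at B3LYP-D3(BJ)/def2-TZVP//B3LYP-D3(BJ)/def2-SVP in the gas phase lies 2.7 kcal/mol under the calculated value. For the step as a whole, the computed profile has a reaction energy in electronic energy between the minima at the two ends of the path at B3LYP-D3(BJ)/def2-TZVP//B3LYP-D3(BJ)/def2-SVP in the gas phase that comes to -71.2 kcal/mol.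

Next comes the shape of the path and of its saddle point. The path runs in one stage, and the saddle point carries a single imaginary frequency of 366i cm-1. On the carbon-carbon side, the optimised structure has C1-C8 measuring 2.33 Å at the transition state. The forecast of 2.25 Å for C1-C8 is 0.08 Å shorter than the calculated value and counts as a hit. On the sulfur side, the same structure has S9-C4 measuring 2.66 Å. The forecast of 2.55 Å for S9-C4 is 0.11 Å shorter than the calculated value and counts as a hit. The finished ring has C1-C8 measuring 1.44 Å at the product end of the path and S9-C4 measuring 1.72 Å. Looking at the motion across the saddle point, of the stretching of the two forming bonds in the imaginary mode, C1-C8 makes up 74%.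

What about the orbitals of the two starting molecules? For those, the gap from the HOMO of partner B to the LUMO of partner A at B3LYP-D3(BJ)/def2-SVP, 5.4 eV, is smaller than the gap from the HOMO of partner A to the LUMO of partner B at B3LYP-D3(BJ)/def2-SVP, 6.2 eV.

How far have the bonds come at the saddle point? A word on the scale for that: charges are IAO charges and bond orders are Wiberg bond orders in the IAO basis, at B3LYP-D3(BJ)/def2-SVP. As for charge, partner A has given up 0.05 e of charge at the transition state and partner B has taken up 0.05 e of charge at the transition state. The two new bonds stand at a bond order of 0.22 for C1-C8 at the transition state and a bond order of 0.26 for S9-C4. The multiple bonds of the starting molecules sit at a bond order of 2.16 for C1-N2 and a bond order of 2.59 for C8-C4. On the scale of the whole change, C1-C8 has covered 18% of the way to its product bond order, and S9-C4 has covered 21% of the way to its product bond order. The two forming bonds have made 20% of their change in bond order on average. Beside that stands a synchronicity of 0.94 at the transition state. At the transition state, S9-C4 and C1-C8 are about equally far along. The blind forecast that the transition state would be early holds: the transition state is early. This step's reaction energy is better taken from ωB97M-V/def2-TZVP, which on the same geometries gives -81.4 kcal/mol.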